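How high is the barrier to turning about the bond that joins the aromatic rings in each of these molecules? Take case A, `COc1cc(OC)c(C(=O)/C=[CH:5]/[c:1]2ccc[cH:4][c:7]2-[c:3]2[c:2]3ccccc3cc[cH:9]2)c(OC)c1`, where C7-C3 links a benzene ring to a naphthalene unit, and where the alkene on C1 leads to a ketone on a ring with methoxy groups. Take also case B, `O=C(O)[C@H]1CCCN(CCN/N=[CH:18]/[c:19]2ccc[cH:17][c:10]2-[c:13]2[cH:12]ccc[c:16]2[F:14])C1`, where C10-C13 links the benzene ring carrying a hydrazone chain to a benzene ring carrying fluorine. Structures and energies rest on OrbMol v2, a neural network potential. Around C7-C3 of case A, C1 bears an alkene or imine carbon, C4 bears a hydrogen, C2 belongs to a fused ring and C9 bears a hydrogen. Of the four atoms beside the axis of case B, C17 bears a hydrogen, C19 bears an alkene or imine carbon, C12 bears a hydrogen and C16 bears a fluorine. Read from the drawings, the ring carrying C7 and the ring carrying C10 are alike: each holds a side chain on its flank of the axis and a hydrogen on the other flank. The partner rings each hold a hydrogen on the flank at C9 or C12, and they differ on the opposite flank, where a ring fusion at C2 in case A stands against a fluorine at C16 in case B. The step, each time, is the passage of two joined aromatic rings through a common plane. Going through the plane brings C1 of case A past C9 and C4 past C2. C5-C1 of case A turns as well on the way. The potential aims to copy ωB97M-V/def2-TZVPD. At the saddle point the angle between the two ring planes of case A comes to 8°; it is about 80° before the turn and about 65° after the turn. Where C1 of case A passes C9, the nearest approach is H5···H9 at 2.06 Å. Barriers start from the first minimum, as gas-phase electronic energy. The computation gives a barrier of 22.5 kcal/mol for case A. Each barrier comes from one starting conformer only. Counted from the start, the final form of case A is 1.2 kcal/mol higher. Each molecule has a single computed saddle point here, and others may exist. The same reading now serves for the drawing with the fluorine. Going through the plane brings C19 of case B past C12 and C17 past C16. The group joined through C18-C19 of case B turns as well. The angle between the two ring planes of case B goes from about 80° before the turn to 2° at the saddle and to about 60° after the turn. The torsion angle C19-C10-C13-C16 of case B is 176° at the transition state. Where C19 of case B passes C12, the nearest approach is C18···H12 at 2.09 Å. On the edge where C17 of case B faces C16, the closest contact at the saddle point is H17···F14 at 1.96 Å. At the transition state C10-C13 of case B comes to 1.51 Å; it is 1.49 Å before the turn and 1.49 Å after the turn. At the transition state the angle C17-C10-C13 of case B comes to 120°; it is 117° before the turn and 120° after the turn. The second turn passes through a saddle point 12.0 kcal/mol above the start for case B. End minus start of case B comes to 0.8 kcal/mol, and the two count as level. From case B to case A the barrier goes up by 10.5 kcal/mol. The far ends of the side chains part as well, with an aryl ketone in case A and, in case B, an ethylene link to the nitrogen of a piperidine ring bearing a carboxylic acid. These are different molecules, so a gap in barrier need not come from the axis alone.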